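Which bonds have to be made and broken in `Fc1cccc([CH2:9][CH2:1][O:5][CH:4]=[O:8])c1>>[OH:8][CH:4]=[O:5].Fc1cccc([CH:9]=[CH2:1])c1`?

One bond has to be made, H9-O8, and two have to be broken, H9-C9 and C1-O5. As drawn, from left to right, this step is an ester pyrolysis (syn elimination of an acid from a carboxylic or carbonic ester).

Take the reactant, `[O:8]=[CH:4][O:5][CH2:1][CH2:9]c1cccc(F)c1`, atom by atom. It is a formate ester. C4 is the formyl carbon: it bears one hydrogen, a double bond to O8 and a single bond to O5. O5 links C4 to C1, a methylene carbon with two hydrogens of its own. C1 is joined to C9, a second methylene carbon. One of the two hydrogens on C9 is H9, and the remaining bond of C9 goes to a benzene ring. That ring carries a fluorine atom meta to the side chain, and none of its bonds is among those that change.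

H9 passes from C9 to O8, and O5 parts from C1. At the saddle point the reacting atoms H9, O8, C4, O5, C1 and C9 form a ring of six atoms. Three further bonds change their order. C9-C1 rises to a double bond. O5-C4 rises to a double bond, and C4-O8 drops to a single bond. The products are formic acid, `[O:5]=[CH:4][OH:8]`, with the former H9 now on O8, and meta-fluorostyrene, `[CH2:1]=[CH:9]c1cccc(F)c1`, whose new double bond joins C9 and C1.

Barriers from the reactant at its lowest located minimum, in electronic energy, in the gas phase, on geometries optimised at B3LYP-D3(BJ)/def2-SVP. At B3LYP/def2-SVP this step's barrier is 46.1 kcal/mol, at B3LYP-D3(BJ)/def2-SVP 45.7 kcal/mol: a move by -0.4 kcal/mol. Over 151 steps of the class, computed alike, that change has a median of -0.2 kcal/mol; its middle eight tenths run from -1.1 kcal/mol to +0.7 kcal/mol: this step lies inside that span. A small median move, -0.2 kcal/mol: what counts on a next step of this class computed alike is the allowance, 0.9 kcal/mol around the barrier at B3LYP/def2-SVP with the median added: it held in eight of ten or more of these steps. On this step itself 46.1 kcal/mol with the median added gives 45.9 kcal/mol, 0.2 kcal/mol from the 45.7 kcal/mol at B3LYP-D3(BJ)/def2-SVP: within that allowance; without the median added the miss is 0.4 kcal/mol; this step is itself among the 151 steps counted.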